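`[Pd+:1](<-[P:2](C(C)(C)C)(c1ccccc1-c1ccccc1)C(C)(C)C)([c:6]1c(sc2c1cc(cc2)C(O)=O)Cn1cncc1)<-[OH:4][B-:3]([c:5]1cccs1)(O)O`

Around Pd1 sit the benzothiophene carbon C6, the oxygen O4 of a boronate and the phosphorus P2, while a thienyl group hangs on B3: `[Pd+:1](<-[P:2](C(C)(C)C)(c1ccccc1-c1ccccc1)C(C)(C)C)([c:6]1c(sc2c1cc(cc2)C(O)=O)Cn1cncc1)<-[OH:4][B-:3]([c:5]1cccs1)(O)O>>[Pd:1]([c:6]1c(sc2c1cc(C(=O)O)cc2)Cn1ccnc1)(<-[P:2](C(C)(C)C)(C(C)(C)C)c1ccccc1-c1ccccc1)(<-[OH:4][B:3](O)O)[c:5]1cccs1`. The step is the transmetalation of an aryl boronate to palladium. Pd1 carries biphenylyl di-tert-butylphosphine through P2. Further out on the benzothiophene, the carbon beside C6 carries an imidazolylmethyl arm and the benzene ring carries a carboxylic acid, and in the drawing both groups stay away from the metal. Energies and structures rest on OrbMol v2 (a neural network potential). Now the boron side: B3 holds the thienyl carbon C5, the oxygen O4 and a pair of hydroxyl groups. The thienyl group is the traveller here, leaving boron for palladium. Pd1-C5 forms and C5-B3 breaks. At the finish, boric acid hangs on Pd1 through O4, and the metal holds both carbon groups along with the phosphine.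

The drawing leaves some things open, and I want them as questions. Does C5 already touch the metal before the transfer begins? The drawing leaves it out, but C5 bridges B3 and Pd1 from the start. How do the groups lie around the metal? Around Pd1, C5 faces P2 and O4 faces C6 at the top. How far has the thienyl group travelled at the top? Pd1-C5 runs from 2.27 Å through 2.10 Å at the top to 2.02 Å, and at the outset C5-B3 is 1.67 Å, at the top 1.96 Å. What happens to the link between boron and the oxygen on the metal? B3-O4 is 1.54 Å at the outset, 1.47 Å at the top and 1.40 Å at the finish. And what do the other bonds on palladium do? At the outset Pd1-O4 is 2.13 Å, at the top 2.17 Å. Pd1-C6 stays at 1.99 Å throughout. At the top Pd1-P2 comes to 2.40 Å; it is 2.34 Å at the outset and 2.45 Å at the finish. The potential mimics ωB97M-V in def2-TZVPD.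

Now for the energies, taken along this single path. Energies are gas-phase electronic energy, counted from the starting minimum. The second minimum sits 7.3 kcal/mol below the first, and the forward path needs a climb of 4.7 kcal/mol to the saddle point. The barrier rests on a single starting conformer. The same saddle point sits at 12.0 kcal/mol for the reverse step. The other steps of the cycle were not computed.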